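In `C[Si:1](C)(C)[N:2](c1ccccc1)[CH:7]=[O:3]>>C[Si:1](C)(C)[O:3]/[CH:7]=[N:2]/c1ccccc1`, three methyl groups sit on the silicon Si1, an unsubstituted phenyl ring sits on the nitrogen N2, and a single hydrogen sits on the carbon C7. The reactant is a formamide with no formal charge: C7 is double-bonded to the oxygen O3 and single-bonded to N2. The three bonds of N2 go to Si1, to C7 and to a carbon of the phenyl ring, and the nitrogen carries no hydrogen. Si1 has four single bonds, three of them to methyl carbons and the fourth to N2. O3 is bonded to C7 alone. N2 and O3 are both bonded to C7, so one carbon atom separates the nitrogen that holds the silicon from the oxygen that receives it. In the reaction the silicon passes from nitrogen to oxygen: Si1-O3 forms and Si1-N2 breaks. At the central carbon, C7-O3 drops to a single bond and N2-C7 rises to a double bond. The product is a trimethylsilyl formimidate, in which O3 now bears the silicon and N2 bears the phenyl ring and C7. For this reaction's class there is a card (a summary in numbers, counted over reactions of one class), made from 31 reactions that we computed ourselves; as drawn, each is a 1,3-shift of a silyl group from nitrogen to oxygen; these reactions all start from a carboxamide with a silyl group on nitrogen; in all they have 12 to 18 non-hydrogen atoms. All energies here are electronic, at ωB97M-V/def2-TZVP//B3LYP-D3(BJ)/def2-SVP in the gas phase, and a barrier is measured from the minimum at the reactant end of the path. On the card the middle eight tenths of the barriers run from 12.9 kcal/mol to 20.1 kcal/mol, around a median of 18.5 kcal/mol. With each member left out in turn, the median of the others misses its barrier by 2.6 kcal/mol on the mean and comes within two kcal/mol for 55% of them. Left out in its turn, this reaction is given 18.3 kcal/mol. The barrier that the calculation finds for this reaction is 18.6 kcal/mol. That lies inside the span of the card's middle eight tenths. By 0.3 kcal/mol the estimate is too low: a miss smaller than the card's mean error, 2.6 kcal/mol. At the saddle point, for Si1-O3 the card's middle eight tenths run from 1.99 Å to 2.06 Å, the card's estimate is 2.04 Å, the calculated length 2.04 Å; for Si1-N2 the card's middle eight tenths run from 2.02 Å to 2.11 Å, the card's estimate is 2.08 Å, the calculated length 2.09 Å.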